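Start with the drawing: `O=c1o[cH:5][cH:2][cH:7][cH:1]1.CCC[CH:4]=[CH2:8]>>CCC[C@H:4]1[C@@H:1]2C(=O)O[C@@H:5]([CH:2]=[CH:7]2)[CH2:8]1`. The ring of `O=c1[cH:1][cH:7][cH:2][cH:5]o1` has six atoms, five carbons and one oxygen. C5 is bonded to the ring oxygen and C1 is bonded to the carbonyl carbon, while C2 and C7 stand between them and carry only hydrogen. On the alkene side, C8 is a bare methylene end and C4 carries the propyl chain. Comparing the two sides of the arrow, two bonds form, C1-C4 and C5-C8. C2-C7 rises to a double bond, and C1-C7, C2-C5 and C4-C8 drop to single bonds. The ring oxygen and the carbonyl group stay bonded as drawn and bridge C1 and C5 in `CCC[C@@H]1C[C@@H]2C=C[C@H]1C(=O)O2`. The step drawn here, read from left to right, is a Diels-Alder reaction of a 2-pyrone with an alkene.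

The forecaster reasoned that with nothing breaking the path would run in one stage through a single transition state. The forecaster mistakenly argued that C5 would act as an electron-rich carbon beside the ring oxygen, when in a 2-pyrone that carbon is the electron-poor end of the diene. It reasoned that the open end C8 would pair with C5 without hindrance. The forecaster expected C5-C8 to change before C1-C4 on that account. It argued that the ring would have to give up some delocalisation and pucker. The forecaster assumed that an alkene with no activating group would interact weakly with the ring's orbitals. Both points should weigh on the barrier. The transition state should stand central, midway between complex and product in bond formation.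

Now for the calculation. Unless the sentence names something else, read every energy as electronic energy at B3LYP-D3(BJ)/def2-SVP in the gas phase and every barrier as measured from the complex of the two partners. The bond orders are of Wiberg's kind, in the IAO basis and the charges are IAO charges. The two bonds to watch are C1-C4 and C5-C8. For C1-C4 and C5-C8 on the climb, the point at 26% of the stretch of the path in which the bonds change has an electronic energy at B3LYP-D3(BJ)/def2-SVP in the gas phase of 17.0 kcal/mol above the complex of the two partners, with 2.51 Å for C1-C4 (bond order 0.13), 2.34 Å for C5-C8 (0.18).

Where does the transition state lie? The transition state is reached at 46% of the stretch of the path in which the bonds change. The blind forecast that the transition state would be central does not hold: judged by how far the bond changes have come at the transition state, 39% on average (under 40% early, over 60% late), the transition state is early; the per cent of the stretch says where it lies on the way, which is another measure.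

How high is that pass? The calculation comes to a 23.9 kcal/mol barrier at ωB97M-V/def2-TZVP//B3LYP-D3(BJ)/def2-SVP in the gas phase, in electronic energy, above the complex of the two partners. Set beside it stands a 21.2 kcal/mol barrier at B3LYP-D3(BJ)/def2-SVP in the gas phase, in electronic energy, above the complex of the two partners. The blind forecast of 27.0 kcal/mol for the barrier in electronic energy above the complex of the two partners at B3LYP-D3(BJ)/def2-SVP in the gas phase was 5.8 kcal/mol too high.

As for the sequence, the blind forecast that C5-C8 would change before C1-C4 along the path has the numbers leaning in its favour: they put C5-C8 ahead, though not by enough on every measure for a firm call.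

Returning to C1-C4 and C5-C8, the point at 76% of the stretch of the path in which the bonds change has an electronic energy at B3LYP-D3(BJ)/def2-SVP in the gas phase of 5.9 kcal/mol above the complex of the two partners, with 2.05 Å for C1-C4 (bond order 0.69), 1.75 Å for C5-C8 (0.85). At 76% of that stretch the path is not yet at its end: the energy there lies 27.3 kcal/mol above the minimum at the product end of the path. The calculation gives a reaction energy of -21.4 kcal/mol at B3LYP-D3(BJ)/def2-SVP in the gas phase, in electronic energy, between the minima at the two ends of the path. The blind forecast that the path would run in one stage holds: the path runs in one stage.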